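Read as drawn, the two partners carry their groups at different places. `[CH:1]#[N+:2][NH-:3]` is a chain of three heavy atoms: C1 bears a hydrogen and is triply bonded to N2, which has the formal positive charge, and N3 at the other end bears a hydrogen and the formal negative charge. `Fc1cc(F)cc([C:7]#[CH:6])c1` has its triple bond between C7 and C6. C7 bears the phenyl ring with its two fluorine atoms, and C6 bears a hydrogen. The ring substituent sits on one alkyne carbon alone, and both ends of the chain carry hydrogen.

The ends C1 and N3 can each meet either alkyne carbon, and the two ways of pairing them are the two paths. Two bonds form on each path, and the atoms they join are what separates the paths. In the substituted carbon at carbon path, `[CH:1]#[N+:2][NH-:3].Fc1cc(F)cc([C:7]#[CH:6])c1>>Fc1cc(F)cc(-[c:7]2[cH:1][n:2][nH:3][cH:6]2)c1`, C1-C7 forms and N3-C6 forms: the carbon bearing the ring ends up bonded to C1, with N3 on the terminal carbon. In the substituted carbon at nitrogen path, `[CH:1]#[N+:2][NH-:3].Fc1cc(F)cc([C:7]#[CH:6])c1>>Fc1cc(F)cc(-[c:7]2[nH:3][n:2][cH:1][cH:6]2)c1`, C1-C6 forms and N3-C7 forms: the carbon bearing the ring ends up bonded to N3. Each product has a ring of five atoms with N2 and N3 side by side. In the first product C7 stands between C1 and C6, and in the second it stands between N3 and C6.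

The forecaster reasoned that the terminal carbon C6 would be the more exposed and more electrophilic end of the triple bond. It reasoned that C1 would prefer to bond to that terminal carbon. The forecaster thought that N3 on C7 would put the ring beside a small nitrogen with a lone pair and away from the hydrogen on C1. The forecaster expected that the path bonding C7 to N3 would have the lower barrier.

Unless something else is named, an energy here is an electronic energy at ωB97M-V/def2-TZVP on geometries from B3LYP-D3(BJ)/def2-SVP in the gas phase and a barrier is counted from the separated molecules. The blind forecast that the substituted carbon at nitrogen path would have the lower barrier does not hold: the barrier in electronic energy above the separated molecules at ωB97M-V/def2-TZVP//B3LYP-D3(BJ)/def2-SVP in the gas phase on the substituted carbon at carbon path, 9.0 kcal/mol, and that on the substituted carbon at nitrogen path, 8.0 kcal/mol, are about the same.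

What do the two saddle points look like? On each path the reacting atoms form a ring of five atoms at the transition state. The optimised structure of the first path has C1-C7 at 2.36 Å and N3-C6 at 2.35 Å at the transition state of the substituted carbon at carbon path. The second path shows C1-C6 at 2.31 Å and N3-C7 at 2.49 Å at the transition state of the substituted carbon at nitrogen path.

With both geometries in view, the barriers of the two paths can be placed side by side. The barrier in electronic energy above the separated molecules at ωB97M-V/def2-TZVP//B3LYP-D3(BJ)/def2-SVP in the gas phase of the substituted carbon at nitrogen path and that of the substituted carbon at carbon path lie 1.0 kcal/mol apart, which counts as about the same. The substituted carbon at nitrogen path and the substituted carbon at carbon path lie too close to name a winner.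

Bond orders give a second look at the same two saddle points. The bond orders are of Wiberg's kind, in the IAO basis, at B3LYP-D3(BJ)/def2-SVP. As for the position on the path, the transition state is early in both paths. Within the first path, the two forming bonds can be compared directly: at the transition state of the substituted carbon at carbon path, N3-C6 and C1-C7 are about equally far along. Set across the two paths, the mean share of their change in bond order that the two forming bonds have made at the transition state of the substituted carbon at carbon path, 17%, and that at the transition state of the substituted carbon at nitrogen path, 15%, are about the same. How evenly do the two new bonds advance on each path? The synchronicity at the transition state of the substituted carbon at carbon path, 0.99, is larger than that at the transition state of the substituted carbon at nitrogen path, 0.86.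

The products come next, each with its ring closed: the reaction energy in electronic energy between the separate, relaxed molecules of the two sides at ωB97M-V/def2-TZVP//B3LYP-D3(BJ)/def2-SVP in the gas phase on the substituted carbon at carbon path, -111.5 kcal/mol, and that on the substituted carbon at nitrogen path, -111.9 kcal/mol, are about the same. The geometry level has its own pair of barriers: the barrier in electronic energy above the separated molecules at B3LYP-D3(BJ)/def2-SVP in the gas phase on the substituted carbon at carbon path, 6.5 kcal/mol, is higher than that on the substituted carbon at nitrogen path, 4.8 kcal/mol.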